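What has to happen, bond by bond, for `CC[S:6]([CH2:1][CH3:9])=[N:4]C(=O)c1ccccc1F>>[CH2:9]=[CH2:1].CC[S:6][NH:4]C(=O)c1ccccc1F` to run from left to right?

H9-N4 has to form, while H9-C9 and C1-S6 have to break. The step drawn here, read from left to right, is a syn elimination of a sulfilimine over five centres, the nitrogen taking the beta hydrogen, giving an alkene and a sulfenamide.

Take the molecule on the left, `CC[S:6]([CH2:1][CH3:9])=[N:4]C(=O)c1ccccc1F`, one atom at a time. It is a sulfilimine: the sulfur S6 carries two ethyl groups and is drawn with a double bond to the nitrogen N4. One of those ethyl groups is the reacting one. Its methylene carbon C1 is bonded to S6, and its methyl carbon C9 carries three hydrogens, among them the named H9. N4 bears S6 and an acyl group and has no hydrogen of its own. That acyl group is a carbonyl carbon attached to a benzene ring, with a fluorine on the ring carbon next to the one holding the carbonyl.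

Now trace the atoms that take part. H9 is bonded to C9, C9 to C1, C1 to S6, and S6 to N4. These five atoms make an open chain, and the new H9-N4 bond joins its two ends.

On the right, C9 and C1 each bear two hydrogens and are bonded to each other, and C9-C1 rises to a double bond. That makes ethene, `[CH2:9]=[CH2:1]`. The other product, `CC[S:6][NH:4]C(=O)c1ccccc1F`, is the sulfenamide. In it, S6 bears an ethyl group and a single bond to N4, and N4 bears S6, the former H9 and the acyl group.

The class here is one where one molecule passes through the saddle point; the barriers stand above the reactant at its lowest located minimum, and B3LYP-D3(BJ)/def2-SVP supplied energies, geometries and harmonic frequencies, for an ideal gas at 298.15 K and 1 atm. Three terms lead from the electronic barrier to the free energy of activation: zero-point energy, thermal enthalpy, and minus the temperature times the entropy, each as a change. This step has an electronic barrier of 25.3 kcal/mol; in free energy it stands at 21.3 kcal/mol: a correction of -4.0 kcal/mol. Four in five corrections among 95 counted steps of this class fall between -4.2 kcal/mol and -3.1 kcal/mol; the median is -3.6 kcal/mol; the step told here lies inside that range. An estimate for a further step of the class: its electronic barrier with 3.6 kcal/mol taken off, give or take 0.6 kcal/mol; at least four counted steps in five bear that out. Applied here the rule yields 21.7 kcal/mol, the calculation 21.3 kcal/mol; that leaves 0.4 kcal/mol, which is inside the margin. On the same geometries the more reliable ωB97M-V/def2-TZVP gives this step an electronic barrier of 35.5 kcal/mol.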